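Which bonds have to be made, and which broken, in `C/[CH:4]=[N+:2](/C)[O-:8].C1COC([C:5]#[N:9])O1>>C[C@H:4]1[N:2](C)[O:8][C:5](C2OCCO2)=[N:9]1`? As drawn, from left to right, this step is a 1,3-dipolar cycloaddition of a nitrone to a nitrile. Take the left side, and you find two molecules. In the nitrone, C4 carries a methyl group and one hydrogen and is joined by a double bond to N2. N2 bears the formal positive charge, a methyl group of its own, and O8, which bears the formal negative charge. What about the nitrile? Its C5 is triple-bonded to N9, and on its other side C5 is attached to a carbon of a five-membered ring. That ring holds two oxygen atoms, and the carbon that carries C5 stands between them, with one hydrogen on it. The remaining two ring atoms are methylene carbons.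

Now your list of changes. Two bonds form: C4-N9 joins the carbon of the nitrone to the nitrogen of the nitrile, and O8-C5 joins the oxygen of the nitrone to the carbon of the nitrile. Nothing breaks outright. C4-N2 drops to a single bond. N9-C5 is a triple bond on the left and a double bond on the right. Where do the two formal charges go? The product as drawn has none: N2 and O8 are neutral there. What is new on the right? A ring runs through C4, N9, C5, O8 and N2. C4 now bears its methyl group, its hydrogen, N2 and N9, and the drawing gives it one definite configuration. N2 bears its methyl group, C4 and O8. C5 bears O8, N9 and the ring that came with the nitrile.

In this class two molecules meet at the saddle point; level, geometries and harmonic frequencies: B3LYP-D3(BJ)/def2-SVP, gas phase; both barriers count from the separated molecules. The energy that vibrations keep at absolute zero, the zero-point energy, differs between starting point and saddle point: that difference is added. In electronic energy 6.4 kcal/mol, with zero-point energy 8.1 kcal/mol: this reaction's correction comes to +1.7 kcal/mol. In the 49 reactions counted for this class the median correction is +1.5 kcal/mol, four in five from +1.1 kcal/mol to +1.7 kcal/mol. For a further reaction of the class: its electronic barrier plus 1.5 kcal/mol, margin 0.4 kcal/mol: enough in at least four of five counted reactions. This reaction's own sum, 7.9 kcal/mol, misses the computed 8.1 kcal/mol by 0.2 kcal/mol: inside the margin.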